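Start at the reacting atoms of `[CH3:3][OH:7].Fc1ccccc1[N:9]=[CH2:6]>>[CH2:3]=[O:7].Fc1ccccc1[NH:9][CH3:6]`. What sits on C3? Three hydrogens, H3 among them, and O7, which carries H7. And what sits on N9? It is double-bonded to C6, a methylene end, and its other bond goes to a benzene ring, where the neighbouring ring carbon carries a fluorine. As drawn, from left to right, this step is an uncatalysed transfer of two hydrogens from an alcohol to an imine.

What are your four molecules? On the left you have methanol, `[CH3:3][OH:7]`, and the imine `[CH2:6]=[N:9]c1ccccc1F`. On the right you have formaldehyde, `[CH2:3]=[O:7]`, and the amine `[CH3:6][NH:9]c1ccccc1F`, in which N9 bears the former H7, the fluorophenyl ring and a methyl group built on C6.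

Which bonds are new on the product side? H3-C6 forms, and H7-N9 forms. Which are gone? H3-C3 breaks, and O7-H7 breaks. You can read this atom by atom: H3 passes from C3 to C6, and H7 passes from O7 to N9. What happens between the heavy atoms? C3-O7 rises to a double bond, and C6-N9 drops to a single bond.

The energies are electronic, in the gas phase; the geometries come from B3LYP-D3(BJ)/def2-SVP and stay the same at both levels; by reaction energy is meant the difference between the separate, relaxed molecules of the two sides. For this step the calculation gives a reaction energy of -10.9 kcal/mol at B3LYP-D3(BJ)/def2-SVP and of -8.3 kcal/mol at B3LYP-D3(BJ)/def2-TZVP: a shift of +2.6 kcal/mol. For this class (168 counted steps), the median shift is +2.1 kcal/mol and eight of ten fall between +1.2 kcal/mol and +3.2 kcal/mol; among those counted, this step lies inside that span. On a further step of the class, the reaction energy at B3LYP-D3(BJ)/def2-TZVP is estimated as the one at B3LYP-D3(BJ)/def2-SVP plus 2.1 kcal/mol; 1.1 kcal/mol is the margin, as far as that span reaches from the median; what the margin covers is the shift's spread among the counted steps, not the error of either level. For this step the rule yields -10.9 kcal/mol plus 2.1 kcal/mol, that is -8.8 kcal/mol; the value computed at B3LYP-D3(BJ)/def2-TZVP is -8.3 kcal/mol, a gap of 0.5 kcal/mol, inside the margin.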